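The forecaster thought first of a joint removal of two hydrogen atoms across a nitrogen. The reactant `[CH3:7][N:4]1C[C@H:9]1C#N` is a three-membered ring in which N4 carries a methyl group, whose carbon is C7, and in which the ring carbon C9 carries both a cyano group and the hydrogen H9. With labels the step is written `N#C[C@@H:9]1C[N:4]1[CH3:7]>>N#C[C:9]1=[N+:4]([CH2-:7])C1.[H][H]`. C7-H7 breaks, C9-H9 breaks, and H7-H9 forms, so a molecule of dihydrogen, `[H][H]`, leaves. What remains is `[CH2-:7][N+:4]1=[C:9](C#N)C1`, drawn with a positive formal charge on N4, a negative formal charge on C7, and a double bond from N4 to C9 inside the small ring. C7 and C9 are not bonded to each other; both are attached to N4. The reacting atoms C9, N4, C7, H7 and H9 make up a ring of five atoms at the transition state.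

From these structures the forecaster reasoned that the two hydrogens would have to meet across N4 in a cramped cyclic arrangement. It reasoned that the electrons involved could find no low-lying cyclic arrangement there, which is mistaken as to the orbitals: the breaking C-H bonds and the lone pair on N4 make up a thermally allowed cyclic array. The forecaster judged that the separated charges and the double bond forced into the small ring should place the product high above the reactant. The departure of dihydrogen was not expected to make up for this in electronic energy. The forecaster inferred that the transition state should therefore look like the product. Both bonds from carbon to hydrogen were expected to be largely broken there, with C9-H9 much stretched. The new bond between H7 and H9 was expected to be close to its length in free dihydrogen. As to the height, the forecaster argued that the barrier should be very large, though below the cost of simply breaking one such bond. It reasoned that the cyano group on C9 would take up some of the density set free there, and that the positive nitrogen next to C7 would help a little. Both effects were expected to pull the barrier toward the bottom of the range that the forecaster had in mind.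

The geometry comes before the energies. In the reactant the calculation gives C7-H7 measuring 1.11 Å at the reactant end of the path and C9-H9 measuring 1.10 Å. At the saddle point it gives 0.90 Å for H7-H9 and 1.85 Å for C7-H7 and 1.72 Å for C9-H9 at the transition state. For the two breaking bonds, C7-H7 at the transition state, 1.85 Å, is longer than C9-H9, 1.72 Å. The hydrogen molecule that finally leaves has H7-H9 measuring 0.76 Å at the product end of the path.

Lengths alone do not tell how much bonding is left, and for that question a convention is needed: the bond orders are of Wiberg's kind, in the IAO basis and the charges are IAO charges, at B3LYP-D3(BJ)/def2-SVP. On this scale the calculation finds that the bond order of C7-H7 at the transition state, 0.25, and that of C9-H9, 0.26, are about the same. The new bond shows a bond order of 0.68 for H7-H9 at the transition state. As a summary of the progress, the three forming and breaking bonds have made 71% of their change in bond order on average. The bond from the methyl carbon to nitrogen also takes part, the calculation giving a bond order of 1.39 for C7-N4. On the course of events, along the path the bonds change in one stage.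

The charges on the two departing hydrogens can be followed in the same scheme. The calculation assigns 0.10 e on H7 at the reactant end of the path and 0.15 e on H9. At the saddle point it assigns -0.05 e on H7 at the transition state and 0.01 e on H9.

The energies need their own convention: the level is ωB97M-V/def2-TZVP//B3LYP-D3(BJ)/def2-SVP in the gas phase and the energies are given in electronic energy, unless something else is named; a barrier is counted from the minimum at the reactant end of the path. For the step as a whole the calculation gives a reaction energy of 73.0 kcal/mol in electronic energy between the minima at the two ends of the path at ωB97M-V/def2-TZVP//B3LYP-D3(BJ)/def2-SVP in the gas phase. For the height of the saddle point across the three methods used, the same saddle point gives a barrier in electronic energy above the minimum at the reactant end of the path in the gas phase of 77.4 kcal/mol at B3LYP-D3(BJ)/def2-SVP, 87.2 kcal/mol at M06-2X/def2-TZVP and 87.8 kcal/mol at ωB97M-V/def2-TZVP.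

The guesses can now be taken one at a time. On the place of the saddle point along the path: the blind forecast that the transition state would be late holds: the saddle point is late. On the new bond between the two hydrogens: the blind forecast of 0.96 Å for H7-H9 at the transition state came out 0.06 Å too long, which counts as a hit. On the breaking bond at the ring carbon: the forecast of 1.55 Å for C9-H9 came out 0.17 Å too short. On the height of the saddle point: the blind forecast of 92.0 kcal/mol for the barrier in electronic energy above the minimum at the reactant end of the path at ωB97M-V/def2-TZVP//B3LYP-D3(BJ)/def2-SVP in the gas phase came out 4.2 kcal/mol too high.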